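`C[N+:8](=[CH2:4])[CH2-:1].C[C:2]#[C:6]c1c(F)c(F)c(F)c(F)c1F`

The bonds to be made are C4-C2 and C1-C6, and no bond has to be broken as drawn: `C[N+:8](=[CH2:4])[CH2-:1].C[C:2]#[C:6]c1c(F)c(F)c(F)c(F)c1F>>C[N:8]1[CH2:4][C:2](C)=[C:6](c2c(F)c(F)c(F)c(F)c2F)[CH2:1]1`.

As drawn, from left to right, this step is a 1,3-dipolar cycloaddition of an azomethine ylide to an alkyne.

What does the first molecule bring to these bonds? Its reacting chain runs C4, N8, C1. C4 is a methylene end, joined to N8 by a double bond. N8 bears a methyl group and the formal positive charge. C1 is the other methylene end, joined to N8 by a single bond, and it bears the formal negative charge.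

What does the second molecule bring? Its reacting unit is the triple bond C2-C6. C2 bears a methyl group. C6 bears a pentafluorophenyl ring, a six-membered carbon ring with a fluorine on each of the five carbons beyond the one joined to C6.

Which end of the first molecule meets which end of the second? Methylene C4 meets C2, the alkyne carbon with the methyl group, and methylene C1 meets C6, the alkyne carbon with the aryl ring. At the saddle point, the reacting atoms form a ring of five atoms.

What is new in the product? It has a five-membered ring of one nitrogen and four carbons, and both formal charges are gone. C4-N8 drops to a single bond, which leaves N8 neutral with three single bonds. C2-C6 is now the ring's double bond, with C2 bonded to C4 and C6 bonded to C1.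

The geometries come from B3LYP-D3(BJ)/def2-SVP; the barriers, electronic energies in the gas phase, count from the complex of the two partners. This step's barrier reads 3.5 kcal/mol at B3LYP/def2-SVP and 2.5 kcal/mol at B3LYP-D3(BJ)/def2-SVP, a move by -1.0 kcal/mol. In its class 37 steps are computed alike, median move -2.3 kcal/mol; between -3.1 kcal/mol and -1.0 kcal/mol fall eight of ten moves: this step lies at the upper edge of that span. The class's median added to the barrier at B3LYP/def2-SVP estimates the barrier at B3LYP-D3(BJ)/def2-SVP for a next step computed alike, 1.3 kcal/mol being the allowance: it held in eight of ten or more of these steps. The bare distance between this step's two barriers is 1.0 kcal/mol; the median puts the sum at 1.2 kcal/mol, a distance of 1.3 kcal/mol: within the allowance; on this step the median added makes the miss larger, not smaller. This step belongs to the 37 steps counted.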